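`C1C(CN2CCC(c3noc4cc(ccc43)F)CC2)C[CH2:2][N:3]([CH2:4]1)[C:1]([N:5](CC)C)=[O:6]`

Look first at what sits beside the moving bond. Carbon C1 carries oxygen O6 and nitrogen N5, and N5 bears an ethyl and a methyl group. Nitrogen N3 sits in a piperidine ring, with the methylene carbons C2 and C4 bonded to it. Here is the whole molecule: `C1C(CN2CCC(c3noc4cc(ccc43)F)CC2)C[CH2:2][N:3]([CH2:4]1)[C:1]([N:5](CC)C)=[O:6]`

What happens here? What happens here is a rotation around the bond from carbon to nitrogen of a urea. You read the axis off the drawing as C1-N3. The far position of the ring carries a methylene link to the nitrogen of another piperidine, and that ring bears a fluorinated benzisoxazole. OrbMol v2 (a neural network potential) supplied both energies and geometries.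

The forecaster reasoned from the drawing alone. The ring was substituted only at its far position, and that pointed to a swap between two ends of almost equal energy. N3 and N5 competed for the same carbonyl, each donated less into it, and the partial double bond at C1-N3 looked weaker than in an amide. The forecaster also pictured the ring methylenes pressing against the ethyl and methyl groups on N5 in the minimum, which raised the ground state and took something off the barrier. At the saddle point the ring was thought to stand roughly perpendicular to the carbonyl plane, with N3 strongly pyramidal and its lone pair out of conjugation. N5 could then flatten and donate more fully, and the crowding around N5 could ease, and these two gains offset part of the cost. The forecast was a modest barrier, well under that of a simple amide, with the axis stretched at the transition state toward a single bond between a trigonal carbon and an amine nitrogen.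

Now follow the atoms. Where do the two ring methylenes go? At the outset C2 stands on the side of O6, and at the finish C4 does. You can track the motion through two torsions, one for each methylene. The dihedral angle O6-C1-N3-C2 passes from about -5° at the outset to -65° at the top and to about -135° at the finish. The torsion O6-C1-N3-C4 reads 63° at the top, against about 135° at the outset and about 5° at the finish. Now picture the halfway point with a model in your hand. At the top both groups on N3 lean toward O6, one on each face of the carbonyl plane. Does the rest of the urea stay still? The group joined through N5-C1 turns as well.

What of the bond lengths? C1-N3 comes to 1.43 Å at the top, against 1.39 Å at the outset and 1.39 Å at the finish. For the axis at the transition state the guess was 1.45 Å, 0.02 Å too long. Now take the other two bonds at C1. C1-N5 is 1.39 Å at the outset, 1.36 Å at the top and 1.39 Å at the finish. C1-O6 is 1.22 Å at all three points.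

Turn now to the energies. Gas-phase electronic energy is meant, counted from the first minimum, unless said otherwise. Do the ends differ? The end lies at -0.1 kcal/mol in electronic energy against the start, which counts as level. In free energy at 298 K, the end minus the start is 0.1 kcal/mol. C2 and C4 are alike in the drawing, so any gap between the ends comes from the shape of the rest. How tall is the climb? The computation gives a barrier of 6.6 kcal/mol in electronic energy, alongside a barrier of 6.5 kcal/mol in free energy at 298 K, Grimme's treatment of low modes. The path began from one starting conformer. The guess of 8.5 kcal/mol for the barrier in electronic energy came out 1.9 kcal/mol too high. The potential was built to copy ωB97M-V/def2-TZVPD. At the outset the angle sum at N3 is 349°, at the top about 335°, at the finish 348°. Only one of the two paths over the top was computed.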